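The bonds to be made and broken are read off the drawn reaction `C/[N:4]=[C:8](\C(F)(F)F)[O:9][c:5]1cccc(C#N)c1>>C[N:4]([C:8](C(F)(F)F)=[O:9])[c:5]1cccc(C#N)c1`: C5-N4 forms and C5-O9 breaks. The step drawn here, read from left to right, is a Chapman rearrangement.

On the left, C5 is a carbon of a benzene ring that also bears a cyano group, placed meta to C5. That ring carbon is bonded to O9, O9 to C8, and C8 to N4 through a double bond. C8 also bears the trifluoromethyl group, and N4 bears a methyl group. On the right, the same atoms are linked otherwise. N4 now holds three single bonds, to the methyl carbon, to C5 and to C8, and O9 has lost its link to the ring. The connection between O9, C8 and N4 stays in place, so the ring passes from one end of that three-atom chain to the other. The change in the drawing reaches beyond the two bonds named at the outset. C8-N4 drops to a single bond. O9-C8 rises to a double bond. The cyano group, the methyl group and the trifluoromethyl group stand on the same atoms on both sides of the arrow.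

The discussion now follows the path from the reactant end. The path runs in one stage. In what follows, unless something else is named, barriers are counted from the minimum at the reactant end of the path and given in electronic energy, in the gas phase, at B3LYP-D3(BJ)/def2-SVP. For the changing bonds, the bond orders are of Wiberg's kind, in the IAO basis.

Look at C5 and its distances to N4 and O9: 1% into the stretch of the path in which the bonds change, the electronic energy at B3LYP-D3(BJ)/def2-SVP in the gas phase stands at 19.0 kcal/mol above the minimum at the reactant end of the path; C5-N4 is 2.26 Å long (bond order 0.05), C5-O9 is 1.44 Å long (0.92).

Where does the transition state lie? The transition state comes at 48% of the stretch of the path in which the bonds change. Judged by how far the bond changes have come at the transition state, 47% on average (under 40% early, over 60% late), the transition state is central; the per cent of the stretch says where it lies on the way, which is another measure.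

How high is the barrier that the migrating ring has to pass? The calculation gives a 42.5 kcal/mol barrier at B3LYP-D3(BJ)/def2-SVP in the gas phase, in electronic energy, above the minimum at the reactant end of the path. Beside it stands a 43.6 kcal/mol barrier at ωB97M-V/def2-TZVP//B3LYP-D3(BJ)/def2-SVP in the gas phase, in electronic energy, above the minimum at the reactant end of the path.

The bonds to look at now are C5-N4 and C5-O9: 48% into the stretch of the path in which the bonds change, the electronic energy at B3LYP-D3(BJ)/def2-SVP in the gas phase stands at 42.5 kcal/mol above the minimum at the reactant end of the path; C5-N4 is 1.89 Å long (bond order 0.48), C5-O9 is 1.76 Å long (0.53). The path goes on beyond the point at 48% of that stretch: the energy there is still 61.1 kcal/mol above the minimum at the product end of the path. The step carries a reaction energy of -18.6 kcal/mol at B3LYP-D3(BJ)/def2-SVP in the gas phase, in electronic energy, between the minima at the two ends of the path.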